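In `CCOC(=O)/[C:4]([CH3:5])=[CH:8]/[C:9](C)=[N:7]/C>>CCOC(=O)[C:4](=[CH2:5])/[CH:8]=[C:9](/C)[NH:7]C` one bond has to be made, H5-N7, and one has to be broken, H5-C5. Reading the drawing, a hydrogen walks from the methyl carbon C5 to the imine nitrogen N7, and the chain of atoms between them rearranges. C5-C4 rises to a double bond, C4-C8 drops to a single bond, C8-C9 rises to a double bond, and C9-N7 drops to a single bond. The product has a methylene end on C4 and a hydrogen on N7.

Now change one group. The ethoxycarbonyl member carries its ester group on C4, and the 2-pyridyl member has a pyridine ring at that same position: `C/[N:7]=[C:9](C)/[CH:8]=[C:4](/c1ccccn1)[CH3:5]>>C[NH:7]/[C:9](C)=[CH:8]\[C:4](c1ccccn1)=[CH2:5]`. Nothing else differs. C4 has no bond to H5 at any point. It stands next to C5, the carbon that gives up H5, and three bonds from N7, the atom that takes H5 up.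

A chemist planning this swap has a few plain questions. What does the new group on C4 do to the barrier? Does it touch the breaking bond at C5, right beside it? Does it reach along the chain to N7? And where does each step end?

Energies come in here. Unless the sentence names something else, read every energy as electronic energy at ωB97M-V/def2-TZVP on geometries from B3LYP-D3(BJ)/def2-SVP in the gas phase and every barrier as measured from the reactant at its lowest located minimum. For this hydrogen shift, from the ethoxycarbonyl member to the 2-pyridyl member the barrier in electronic energy above the reactant at its lowest located minimum at ωB97M-V/def2-TZVP//B3LYP-D3(BJ)/def2-SVP in the gas phase goes down by 1.1 kcal/mol, from 27.8 kcal/mol to 26.7 kcal/mol.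

Next, the two transition states, bond by bond. Bond orders are Wiberg bond orders in the IAO basis and charges are IAO charges, at B3LYP-D3(BJ)/def2-SVP. Start at C5, the atom beside the group that was changed, and then go to the other end of the chain. How far has H5-C5 gone in each member, how far has H5-N7 come, and what charge sits on H5, C5 and N7? The two members are about the same in the share of its change in bond order that H5-N7 has made, the share of its change in bond order that H5-C5 has made, the charge on H5, the charge on C5 and the charge on N7, all at the transition state. Setting the two bonds of the ester compound against each other, H5-C5 and H5-N7 are about equally far along at the transition state of the ethoxycarbonyl member. Along the path, the transition state is central in both members.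

Then the end of the step, where each member has its methylene end on C4 and its hydrogen on N7. The reaction energy in electronic energy between the reactant and the product, each at its lowest located minimum at ωB97M-V/def2-TZVP//B3LYP-D3(BJ)/def2-SVP in the gas phase for the ethoxycarbonyl member, 3.4 kcal/mol, and that for the 2-pyridyl member, 2.7 kcal/mol, are about the same.

One more look at the two barriers: the barrier in electronic energy above the reactant at its lowest located minimum at B3LYP-D3(BJ)/def2-SVP in the gas phase for the ethoxycarbonyl member, 23.7 kcal/mol, and that for the 2-pyridyl member, 23.2 kcal/mol, are about the same.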